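I start with what the forecaster could see: the structures, the bonds that change, the level and the medium. It saw no number of the calculation.

The reactant is `CC(=O)NC(C)C(C)=O`. The product is `C[CH-]/[NH+]=C(C)\[O+]=C(\C)[O-]`. With labels the step reads `C[C:5](=[O:6])[NH:3][CH:1](C)[C:7](C)=O>>C[C:5](/[O+:6]=[C:7](/C)[O-])=[NH+:3]/[CH-:1]C`. I read the drawing. C7 is the ketone carbon. It is joined to C1. O6 is the amide oxygen, on C5. N3 links C5 and C1. Two bonds matter. C7-O6 forms. C1-C7 breaks. The reacting atoms C1, N3, C5, O6 and C7 make a ring of five atoms. The product as drawn carries four formal charges: minus on C1, plus on N3, plus on O6, minus on the oxygen of C7.

Now the forecaster's reasoning. The forecaster pictured an acyl group moving from carbon to oxygen within the molecule. It reasoned that the electrons of the breaking bond would stay on C1. The forecaster thought the carbanion would be poorly supported by its methyl group. It reasoned that splitting a carbon-carbon bond into charges should cost a great deal with nothing around to steady them. The forecaster judged the amide oxygen to be a poor nucleophile. It expected the five-membered ring to force a bent approach onto C7. The forecaster concluded that the product should lie far uphill. From that it inferred that the transition state should look like the product. The breaking bond should then be long already, and the new carbon-oxygen bond was expected to be close to made. The barrier was expected to be very high.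

Now I check the geometry. I begin at the ends of the path. The calculation gives C1-C7 at 1.54 Å at the reactant end of the path. For the new bond it gives C7-O6 at 1.37 Å at the product end of the path. At the saddle point it gives 1.49 Å for C7-O6 and 2.53 Å for C1-C7 at the transition state. The saddle point has a single imaginary frequency of 366i cm-1. Within that mode, C1-C7 makes up 80% of the stretching of the two forming and breaking bonds in the imaginary mode.

Lengths are one thing. I also want bond orders. A convention is needed: bond orders are Wiberg bond orders in the IAO basis and charges are IAO charges, at B3LYP-D3(BJ)/def2-SVP. The calculation gives a bond order of 0.79 for C7-O6 at the transition state and a bond order of 0.18 for C1-C7. As an average, on average the two forming and breaking bonds stand at 79% of their change in bond order. As for the course of the path, along the path the bonds change in one stage.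

What of the charge on C1? The calculation gives a charge of -0.04 e on C1 at the reactant end of the path. Then it gives a charge of -0.29 e on C1 at the transition state.

Now I need energies. The convention: barriers are counted from the minimum at the reactant end of the path; unless something else is named they are given in electronic energy, in the gas phase, at ωB97M-V/def2-TZVP//B3LYP-D3(BJ)/def2-SVP. The calculation gives a 68.1 kcal/mol barrier in electronic energy above the minimum at the reactant end of the path at ωB97M-V/def2-TZVP//B3LYP-D3(BJ)/def2-SVP in the gas phase. For the whole step it gives a reaction energy of 58.9 kcal/mol in electronic energy between the minima at the two ends of the path at ωB97M-V/def2-TZVP//B3LYP-D3(BJ)/def2-SVP in the gas phase.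

I go through the items one by one. On the barrier: the blind forecast of 72.0 kcal/mol for the barrier in electronic energy above the minimum at the reactant end of the path at ωB97M-V/def2-TZVP//B3LYP-D3(BJ)/def2-SVP in the gas phase came out 3.9 kcal/mol too high. On the new bond: the blind forecast of 1.70 Å for C7-O6 at the transition state came out 0.21 Å too long. On the breaking bond: the forecast of 2.20 Å for C1-C7 came out 0.33 Å too short. On the position of the saddle point: the blind forecast that the transition state would be late holds: the transition state is late.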